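We start at the ring of five atoms in which the bonds change, and we put the whole step on the board: `COC(=O)[C:5]#[N+:8][N-:2]C.FC[C:9]#[CH:3]>>COC(=O)[c:5]1[n:8][n:2](C)[cH:3][c:9]1CF`. Three of these atoms, C5, N8 and N2, come from `C[N-:2][N+:8]#[C:5]C(=O)OC`, and the other two, C3 and C9, come from `[CH:3]#[C:9]CF`. As drawn, the first partner has a triple bond between C5 and N8, a positive charge on N8 and a negative charge on N2. The ester group stands on C5 and a methyl group on N2. The second partner has a triple bond between C9 and C3, with the fluoromethyl group on C9 and a hydrogen on C3. Two new bonds close the ring: C5-C9 and N2-C3.

The step drawn here, read from left to right, is a 1,3-dipolar cycloaddition of a nitrile imine to an alkyne.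

How high is the barrier at the saddle point of this step? When we say "the barrier", which kind of energy do we mean, and where does the count begin? Let us fix one convention and then move away from it, one change at a time.

For what comes next, unless the sentence names something else, read every energy as electronic energy at ωB97M-V/def2-TZVP on geometries from B3LYP-D3(BJ)/def2-SVP in the gas phase and every barrier as measured from the separated molecules. The bare electronic energy gives a barrier that comes to 6.1 kcal/mol in electronic energy above the separated molecules at ωB97M-V/def2-TZVP//B3LYP-D3(BJ)/def2-SVP in the gas phase.

What happens as we dress that number with thermal terms? With zero-point energy included, the calculation arrives at a barrier that comes to 6.8 kcal/mol in electronic energy with zero-point energy above the separated molecules at ωB97M-V/def2-TZVP//B3LYP-D3(BJ)/def2-SVP in the gas phase. Enthalpy is the next kind on the board, with a barrier that comes to 6.5 kcal/mol in enthalpy above the separated molecules at ωB97M-V/def2-TZVP//B3LYP-D3(BJ)/def2-SVP in the gas phase.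

The free energy of activation is the difference in Gibbs free energy between the transition state and the reactants, the quantity that enters the rate constant in transition state theory.

Here the computed climb comes out as a barrier that comes to 19.4 kcal/mol in free energy (harmonic, 1 atm) above the separated molecules at ωB97M-V/def2-TZVP//B3LYP-D3(BJ)/def2-SVP in the gas phase. A different treatment of the low modes brings us to a barrier that comes to 19.7 kcal/mol in free energy (low modes after Grimme, 1 atm) above the separated molecules at ωB97M-V/def2-TZVP//B3LYP-D3(BJ)/def2-SVP in the gas phase.

The standard state is the last thing we change. The harmonic treatment now stands at a barrier that comes to 17.5 kcal/mol in free energy (harmonic, 1 M) above the separated molecules at ωB97M-V/def2-TZVP//B3LYP-D3(BJ)/def2-SVP in the gas phase. The treatment after Grimme stands at a barrier that comes to 17.8 kcal/mol in free energy (low modes after Grimme, 1 M) above the separated molecules at ωB97M-V/def2-TZVP//B3LYP-D3(BJ)/def2-SVP in the gas phase.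

Up to here, every count has begun at one and the same zero. The two partners also form a complex, and that gives us a second zero to count from. On this new footing, the calculation finds a barrier that comes to 10.9 kcal/mol in electronic energy above the complex of the two partners at ωB97M-V/def2-TZVP//B3LYP-D3(BJ)/def2-SVP in the gas phase. The free energy on the same footing shows a barrier that comes to 13.9 kcal/mol in free energy (harmonic, 1 atm) above the complex of the two partners at ωB97M-V/def2-TZVP//B3LYP-D3(BJ)/def2-SVP in the gas phase.

How far apart do the two zeros lie?

Counted from the complex of the two partners the barrier in electronic energy at B3LYP-D3(BJ)/def2-SVP in the gas phase is 7.1 kcal/mol higher than counted from the separated molecules. One caution: in a basis of this size each partner borrows the other's basis functions once the two are close, which lowers the complex and the transition state by a few kcal/mol against the separated molecules (basis-set superposition).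

Now we turn to where the step leads.

The path has a reaction energy of -110.7 kcal/mol in electronic energy between the minima at the two ends of the path at B3LYP-D3(BJ)/def2-SVP in the gas phase.

It also has a reaction energy of -114.3 kcal/mol in electronic energy between the minima at the two ends of the path at ωB97M-V/def2-TZVP//B3LYP-D3(BJ)/def2-SVP in the gas phase.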